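The forecaster could see the two structures, which bonds change, the level and the medium; it could see no number of the calculation. The step is drawn as `C[O:6][CH:2](C)[CH:7](N)[C:5](=O)O>>C[O:6][CH:7](N)[CH:2](C)[C:5](=O)O`.

Take the left side. C2 holds the methoxy group through O6, along with a methyl group and a hydrogen. Next door, C7 holds the amino group and the carboxyl carbon C5, along with a hydrogen. On the right side the two carbons are still joined, but O6 now stands on C7 and C5 stands on C2. The methyl group stays on C2 and the amino group stays on C7. Two bonds form, C2-C5 and C7-O6. Two bonds break, C7-C5 and C2-O6. The carboxyl group travels as one unit, and the methoxy group does the same. Nothing leaves the molecule and nothing comes in, so reactant and product have the same atoms. Count the neighbours of C2 and C7 and each has four on both sides. This is an odd swap to look at: two groups trade places across one carbon-carbon bond.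

The forecaster judged the swap to be a double shift of the dyotropic kind, with no intermediate along the way. It pictured O6 and C5 both bridging the bond between C2 and C7 in a compact ring of four atoms. The forecaster reasoned that two strong bonds would have to break and that two new ones would have to form through a four-membered geometry. It argued that the orbitals would suit poorly the movement of a carbon and an oxygen at once in a neutral molecule. The forecaster thought that the amino group on C7 and the carboxyl group would ease the shift somewhat, but that neither could make the barrier low. From these costs the forecaster inferred a single figure for the barrier.

The forecaster reasoned that reactant and product were isomers with similar bonding and similar stability. It concluded that the transition state should lie roughly midway along the path. The forecaster expected the new C2-C5 bond to be only partly made at that point. It expected the same of C7-O6 and guessed a distance for each. It reasoned that C7-O6 would be the shorter of the two, since a finished carbon-oxygen bond would be shorter too.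

Now to the calculation, one item at a time, starting with the height of the climb. What follows is electronic energy at ωB97M-V/def2-TZVP on geometries from B3LYP-D3(BJ)/def2-SVP in the gas phase wherever nothing else is named, with each barrier counted from the minimum at the reactant end of the path. The calculation gives a barrier of 91.5 kcal/mol in electronic energy above the minimum at the reactant end of the path at ωB97M-V/def2-TZVP//B3LYP-D3(BJ)/def2-SVP in the gas phase. The blind forecast of 58.0 kcal/mol for the barrier in electronic energy above the minimum at the reactant end of the path at ωB97M-V/def2-TZVP//B3LYP-D3(BJ)/def2-SVP in the gas phase came out 33.5 kcal/mol too low. Over the whole step there stands a reaction energy of -4.1 kcal/mol in electronic energy between the minima at the two ends of the path at ωB97M-V/def2-TZVP//B3LYP-D3(BJ)/def2-SVP in the gas phase. At this level the step runs further downhill than the forecaster's guess of similar stability suggested.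

The motion at the top of the climb comes next. The transition state has a single imaginary frequency of 716i cm-1. Of the stretching of the four forming and breaking bonds in the imaginary mode, C2-O6 makes up 46%. Of the stretching of the four forming and breaking bonds in the imaginary mode, C2-C5 makes up 40%.

Next, the new bonds, one at a time. For the new carbon-carbon bond the computed structures have C2-C5 at 1.52 Å at the product end of the path, and C2-C5 at 2.28 Å at the transition state. The forecast of 2.10 Å for C2-C5 came out 0.18 Å too short. The new carbon-oxygen bond has C7-O6 at 1.41 Å at the product end of the path, and C7-O6 at 2.12 Å at the transition state. The forecast of 1.95 Å for C7-O6 came out 0.17 Å too short.

Then come the two bonds on their way out. The reactant end of the path has C7-C5 at 1.52 Å at the reactant end of the path and C2-O6 at 1.41 Å. The transition state has C7-C5 at 2.52 Å at the transition state and C2-O6 at 1.86 Å.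

Distances only go so far for a chemist, who also wants to know how much bonding is present at that point. By bond order is meant the Wiberg bond order in the IAO basis, by charge the IAO charge, at B3LYP-D3(BJ)/def2-SVP. The two new bonds have a C2-C5 bond order of 0.28 at the transition state and a C7-O6 bond order of 0.21. The two old bonds have a C7-C5 bond order of 0.10 and a C2-O6 bond order of 0.42. On the carboxyl carbon the calculation has a charge of 0.50 e on C5 at the reactant end of the path and a charge of 0.22 e on C5 at the transition state. For the methoxy oxygen the same two points give a charge of -0.39 e on O6 at the reactant end of the path and a charge of -0.52 e on O6 at the transition state.

Last comes the position of the transition state along the path. C7-C5 stands at 90% of its change in bond order, and C2-O6 stands at 59% of its change in bond order. C2-C5 stands at 28% of its change in bond order, and C7-O6 stands at 19% of its change in bond order. As for the sequence, along the path C7-C5 changes before C7-O6, and along the path C2-O6 changes before C7-O6. On average the four forming and breaking bonds stand at 49% of their change in bond order at the transition state. The blind forecast that the transition state would be central holds: the saddle point is central.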